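`CC(=O)N[CH:4]=[CH2:5].Clc1ccc([C:9](=[O:2])[O:6][OH:1])cc1>>CC(=O)N[C@H:4]1[CH2:5][O:1]1.Clc1ccc([C:9]([OH:2])=[O:6])cc1`

`CC(=O)N[CH:4]=[CH2:5].Fc1c(F)c(F)c([C:9](=[O:2])[O:6][OH:1])c(F)c1F>>CC(=O)N[C@H:4]1[CH2:5][O:1]1.Fc1c(F)c(F)c([C:9]([OH:2])=[O:6])c(F)c1F`

As drawn, from left to right, either reaction is an epoxidation of an alkene by a peracid (the Prilezhaev reaction).

The single change between the two structures is the ring on C9 of the peracid: the 4-chlorophenyl member has one chlorine on that ring, para to C9, and the pentafluorophenyl member has a fluorine on each of the five ring carbons that do not carry C9. The alkene partner is the same molecule in both, an acetamide whose nitrogen carries a vinyl group: C4 is the alkene carbon on nitrogen, C5 the terminal methylene. The peracid chain runs from C9, with its double bond to O2, through O6 to O1, and O1 carries H1.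

In both members O1 passes to the alkene: C5-O1 and C4-O1 form, O1-O6 breaks, and C5-C4 drops to a single bond. H1 moves across to the carbonyl oxygen: O1-H1 breaks and H1-O2 forms. At the acid end, C9-O2 drops to a single bond and C9-O6 rises to a double bond.

The changed ring is bonded to C9. That carbon keeps its three neighbours, gaining and losing none, and its neighbour O6 is the atom that gives up O1. The halogens stand further off on the ring, with no bond to any atom that reacts.

One product is the epoxide, a three-membered ring of two carbons and one oxygen, with the acetamide nitrogen on one ring carbon. The other is the benzoic acid that keeps the 4-chlorophenyl group or the pentafluorophenyl group.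

The barriers are given in electronic energy, all of them at B3LYP-D3(BJ)/def2-SVP; a barrier means, for both members, the height above the separated molecules; both media use one set of geometries, optimised in the gas phase; which barrier is the lower is said only for gaps over 1.0 kcal/mol.

In the gas phase the calculation gives 8.0 kcal/mol for the 4-chlorophenyl member and 7.3 kcal/mol for the pentafluorophenyl member; the gap, 0.7 kcal/mol, is too close to call.

The 4-chlorophenyl member comes to a barrier of 7.8 kcal/mol in a conductor-like polarizable continuum model of toluene, the pentafluorophenyl member to one of 6.0 kcal/mol: the two lie 1.8 kcal/mol apart, and the pentafluorophenyl member has the lower barrier.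

The barriers move by -0.2 kcal/mol for the 4-chlorophenyl member and by -1.3 kcal/mol for the pentafluorophenyl member between the gas phase and the conductor-like model of toluene; the pentafluorophenyl member's barrier less the 4-chlorophenyl member's makes a gap of -0.7 kcal/mol before the change and of -1.8 kcal/mol after, a move of 1.1 kcal/mol.

Among 549 counted pairs that 402 reactions of the class form, the sizes of the moves have these medians: 0.8 kcal/mol for a barrier, 0.3 kcal/mol for a gap; for eight of ten gaps the move is 0.7 kcal/mol or less; where the gap is called in the gas phase, in 388 pairs, the order holds in the conductor-like model of toluene in 357, turns in none and is too close to call in 31; this pair is among those counted.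

As for a further pair of this class, the gap in the conductor-like model of toluene is estimated as the gap in the gas phase, plus or minus 0.7 kcal/mol in eight cases of ten; a barrier by itself moves by 0.8 kcal/mol in the median, at least twice as far as a gap (0.3 kcal/mol); what is counted is what the change of medium does to a pair's gap, not the error of the continuum model.

This pair's own move of the gap, 1.1 kcal/mol, lies beyond the 0.7 kcal/mol that covers eight cases of ten; too close to call in the gas phase, the pair's order is called in the conductor-like model of toluene: the pentafluorophenyl member has the lower barrier.

How often such an estimate holds was counted on some computed cases of the class; for further cases it may hold less often.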